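Two drawings to begin with: `C[CH:11]=[O:4].N[CH:9]=[O:3]>>C[C@H:11]1[O:3][C@@H:9](N)[O:4]1` and `O[C:5](O)=[CH:2][C:12](=[O:13])[OH:10]>>O[C:5](O)([OH:10])[CH:2]=[C:12]=[O:13]`. I call them the first reaction and the second reaction, in that order. Between acetaldehyde closing a four-membered ring with formamide and one hydroxy acid passing a hydroxyl group along its own carbon chain to become a ketene, which barrier stands higher in electronic energy, and how far apart do the two stand in free energy?

I take the first reaction now. The left side holds two molecules. One is acetaldehyde. Its carbon C11 carries a methyl group and a hydrogen, and a double bond joins C11 to O4. The other is formamide. Its carbon C9 carries an amino group and a hydrogen, and a double bond joins C9 to O3. Each molecule brings one carbon-oxygen double bond, and those two bonds are where I look.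

The right side holds one molecule. I read its ring atom by atom: C11, O3, C9, O4, and back to C11. That makes four atoms, two carbons and two oxygens in alternation. C11-O3 forms. O4-C9 forms. Each oxygen has bonded to the carbon of the other molecule. C11-O4 drops to a single bond, and C9-O3 drops to a single bond. Two bonds form and nothing breaks. C11 now bears both oxygens, and C9 bears both as well. The methyl group still stands on C11 and the amino group on C9, and each of these carbons keeps its hydrogen. The two carbonyl groups are gone. A ring is there that was absent at the start, and C11 and C9 are drawn as stereocentres. Left and right hold the same atoms. At the transition state the reacting atoms form a ring of four atoms.

Now the second reaction. One molecule goes in, a hydroxy acid with a chain of three carbons. C5 carries two hydroxyl groups and a double bond to C2. C2 carries a hydrogen and a single bond to C12. C12 is the carbon of a carboxylic acid group, with a double bond to O13 and a single bond to the hydroxyl oxygen O10.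

On the right the same three carbons stand in a row, and O10 now stands on C5. C5-O10 forms. O10-C12 breaks. The hydroxyl group has crossed the chain and has taken its hydrogen along. C5-C2 drops to a single bond. C2-C12 rises to a double bond. C12 now has double bonds to C2 and to O13. That end of the chain is a ketene. C5 now has four single bonds, three to hydroxyl oxygens and one to C2. The acid group is gone. One bond forms and one breaks. Nothing enters or leaves. The drawn product holds no ring. At the transition state four of the five labelled atoms form a ring, and outside it lies C12-O13, a bond that is drawn double on both sides and changes only in its computed order.

Now I lay the two drawings beside each other. Each reaction handles three carbons in all. Each ends as one molecule. Each has a ring of four atoms at its transition state. In each, a new carbon-oxygen bond appears. The first reaction keeps its ring in the product, and the second reaction ends as an open chain. The first reaction holds nitrogen, and the second reaction holds carbon, oxygen and hydrogen alone. Their groups differ too: a methyl group and an amino group in one drawing, hydroxyl groups in the other. I set the two side by side, and the first reaction starts from two molecules, the second reaction from one; in neither is a hydrogen among the atoms whose bonds form or break.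

All barriers here stand at ωB97M-V/def2-TZVP on geometries from B3LYP-D3(BJ)/def2-SVP in the gas phase; the first reaction's barriers are counted from the separated molecules, the second's from the minimum at the reactant end of the path. Temperature 298.15 K; zero-point and thermal terms from a frequency calculation at B3LYP-D3(BJ)/def2-SVP. For the first reaction, in kcal/mol: 33.2 in electronic energy, 35.7 with zero-point energy, 34.4 as an enthalpy, 47.8 as a free energy (harmonic, 1 atm), 46.0 as a free energy (low modes after Grimme, 1 M). For the second reaction, in kcal/mol: 46.4 in electronic energy, 44.5 with zero-point energy, 44.2 as an enthalpy, 45.2 as a free energy (harmonic, 1 atm), 45.0 as a free energy (low modes after Grimme, 1 M).

Two molecules stand on the left of the first drawing and one on the left of the second. At 298.15 K a move of the standard state from 1 atm to 1 M takes 1.9 kcal/mol (RT ln 24.46) off a free-energy barrier where two molecules become one saddle point, as in the first reaction; where one species goes in, as in the second reaction, it changes nothing. Apart from the standard state, the last step moves the first reaction's barrier by about +0.1 and the second's by about -0.1 kcal/mol: the low modes' treatment after Grimme.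

I go back to acetaldehyde with formamide on one side and the hydroxy acid on the other, and the second reaction's barrier is the higher by 13.2 kcal/mol in electronic energy; in free energy (low modes after Grimme, 1 M) no more than 1.0 kcal/mol lies between the two. Next I hold the ring closure of two carbonyl groups beside the hydroxyl shift along a three-carbon chain. Zero-point energy gives +4.4, the step to enthalpy -1.0, the step to free energy +12.4 and the last step -1.6 kcal/mol to the first reaction's barrier less the second's: in sum +14.2 kcal/mol, from -13.2 kcal/mol in electronic energy to +1.0 kcal/mol in free energy (low modes after Grimme, 1 M); a plus raises the first reaction's barrier against the second's. The largest of the four parts is that of the step to free energy; the parts of the step to free energy and of the last step have opposite signs.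

Taking the ring closure and the hydroxyl shift in turn, I find that from enthalpy to free energy (harmonic, 1 atm) the first reaction's barrier shifts by +13.4 and the second reaction's by +1.0 kcal/mol; 12.4 kcal/mol lies between the two steps, and the higher one is the first reaction's.

Acetaldehyde and formamide are two molecules at the start and one structure at the saddle point. The bonds that form there are C11-O3 and O4-C9. The first reaction: translation +10.5, rotation +4.9, vibrations -2.0 kcal/mol: together the step of +13.4 kcal/mol from enthalpy to free energy (harmonic, 1 atm). The hydroxy acid is one molecule at the start and still one structure at its saddle point. The bond that forms there is C5-O10, and the bond that breaks is O10-C12. Of the second reaction's step of +1.0 kcal/mol from enthalpy to free energy (harmonic, 1 atm), translation gives 0.0, rotation +0.1, the vibrations +0.9 kcal/mol. With both drawings in view, I write down that of the two steps from enthalpy to free energy, the motion of whole molecules (translation and rotation) gives +15.4 in the first reaction and +0.1 kcal/mol in the second reaction: in the first reaction the vibrations give back a part of what the lost motion costs.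

My pair has acetaldehyde with formamide on the two-molecule side and the hydroxy acid on the one-molecule side, and the step from enthalpy to free energy is the higher for the reaction from two molecules, as in 100 of 100 pairs of this kind. Two molecules that move and turn freely become one structure at the saddle point; motions of whole molecules become vibrations, entropy is lost, and at 298.15 K that loss raises the free-energy barrier.

Back at the ring closure and the hydroxyl shift, I note that the largest single step in size is the step from enthalpy to free energy (harmonic, 1 atm) in the first reaction, +13.4 kcal/mol, and the step from electronic energy to electronic energy with zero-point energy in the second, -1.9 kcal/mol.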